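`COC(=O)[C@:9]12[C@@H]3C[C@@H]3[C@H:5]([CH:3]=[CH:7]1)[O:8][C:4]2=O`

Question: which bonds have to be broken and which made, among C9-C4, C5-O8, C9-C7, C3-C5, O8-C4 and C7-C3, in the step `COC(=O)[C@:9]12[C@@H]3C[C@@H]3[C@H:5]([CH:3]=[CH:7]1)[O:8][C:4]2=O>>COC(=O)[C:9]1=[CH:7][CH:3]=[CH:5][C@H]2C[C@H]21.O=[C:4]=[O:8]`?

As drawn, from left to right, this step is a retro-Diels-Alder loss of carbon dioxide from the bicyclic adduct of a 2-pyrone and an alkene.

Answer: C9-C4 and C5-O8 break. Every bond on the product side joins two atoms that are already bonded in the reactant. C9-C7 rises to a double bond, C3-C5 rises to a double bond and O8-C4 rises to a double bond, while C7-C3 drops to a single bond. The reactant has two bridgehead carbons, C9 and C5, linked by three bridges of two atoms each: the alkene carbons C7 and C3, the lactone unit of C4 and O8, and the two methine carbons of a cyclopropane ring. C4 also bears a carbonyl oxygen, and this oxygen, C4 and O8 make up the carbon dioxide molecule of the product side. The other product is a cyclohexadiene, its six-membered ring fused to a three-membered ring. Its diene chain runs C9, C7, C3, C5. C9 bears a methyl ester group and one methine carbon of the cyclopropane ring, C5 bears a hydrogen and the other methine carbon, and C7 and C3 bear one hydrogen each.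

A reaction energy is the difference between the separate, relaxed molecules of the two sides; all energies are electronic energies in the gas phase; the geometries come from B3LYP-D3(BJ)/def2-SVP and stay the same at both levels. This step's reaction energy reads -18.2 kcal/mol at B3LYP-D3(BJ)/def2-SVP and -25.2 kcal/mol at B3LYP-D3(BJ)/def2-TZVP, a shift of -7.0 kcal/mol. Over 384 counted steps of this class, the shift has its median at -6.7 kcal/mol; -7.5 kcal/mol to -6.2 kcal/mol holds eight of ten; this step is among those counted and lies inside that span. For a further step in this class, its reaction energy at B3LYP-D3(BJ)/def2-SVP less 6.7 kcal/mol stands for the one at B3LYP-D3(BJ)/def2-TZVP, allowing 0.8 kcal/mol, as far as that span reaches from the median; the margin is on the shift between the two levels alone, not on how accurate either level is. For this step the rule yields -18.2 kcal/mol less 6.7 kcal/mol, that is -24.9 kcal/mol; at B3LYP-D3(BJ)/def2-TZVP the calculation gives -25.2 kcal/mol, 0.3 kcal/mol away, inside the margin. This step's reaction energy is better taken from ωB97M-V/def2-TZVP, which on the same geometries gives -14.4 kcal/mol.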